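The drawn structures come first: `[C@]12([C@@H](CCCC2)[C@@]2(C(C3C(=O)O[C@H](CSCCO)C=3O[C@H]([C@H]1[OH:4])[C@H]2C)=O)C)O.CC(C)[C:9](=O)[n+:8]1ccc(cc1)N1CCCC1.CC(C([O-:7])=O)C>>[C@@H]12[C@@H]([O:4][C:9](C(C)C)=O)[C@]3([C@H]([C@@](C)([C@@H]1C)C(=O)C1C(O[C@@H](C=1O2)CSCCO)=O)CCCC3)O.CC(C([OH:7])=O)C.C1CN(c2cc[n:8]cc2)CC1`. H4 sits on O4, the oxygen of a secondary hydroxyl group. The carbon bearing O4 has one hydrogen and lies between a carbon bearing a tertiary hydroxyl group and a carbon bearing a ring oxygen. C9 is the carbonyl carbon of the isobutyryl group, and it is bonded to N8, the positively charged nitrogen of a pyridinium ring. That ring carries a pyrrolidine ring opposite N8. O7 belongs to the isobutyrate, which carries the negative charge. Between the two sides, O4-C9 forms and C9-N8 breaks, while O4-H4 breaks and H4-O7 forms.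

The step is an acyl transfer from an acyl pyridinium ion to an alcohol, with a carboxylate taking the proton.

The forecaster was shown the drawings, the bonds that change, the method and the questions, but no number. The forecaster expected a tight ion pair in the gas phase, with the carboxylate bound to the cationic ring. It reasoned that the barrier would have to pay for pulling the carboxylate over to the alcohol. The forecaster expected the pyrrolidine ring to temper C9 somewhat, and it expected the cationic ring to remain a very good leaving group. It thought the branched isobutyryl group and the surroundings of the carbinol carbon would add some cost. The forecaster expected a barrier above that for a simple alcohol and well below that of an uncatalysed reaction.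

The forecaster argued that a free alkoxide would be far more basic than a carboxylate. It reasoned that the proton should hold back until O4 had bonded substantially to C9. The forecaster thought O4 would grow sharply more acidic through that attack. It pictured a transition state late in proton transfer, with H4 past the midpoint and closer to O7.

The optimised transition state has O4-C9 measuring 1.83 Å and H4-O7 at 1.05 Å and C9-N8 at 1.58 Å and O4-H4 at 1.49 Å at the transition state. The breaking bonds have as their reference C9-N8 at 1.47 Å at the path's start and O4-H4 at 1.01 Å at the reactant end. The forming bonds have as theirs O4-C9 at 1.37 Å at the end of the path and H4-O7 at 0.99 Å at the path's end.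

Now the proton. The blind forecast of 1.13 Å for H4-O7 at the transition state ended up 0.08 Å too long. The forecast of 1.33 Å for O4-H4 came out 0.16 Å too short.

GFN2-xTB yielded the bond orders, of Wiberg's kind. Around C9, the transition state has a bond order of 0.45 for O4-C9 in the transition state and a bond order of 0.75 for C9-N8. Around H4, it has a bond order of 0.68 for H4-O7 and a bond order of 0.16 for O4-H4.

Next, the energies. Both geometries and energies rest on OrbMol v2, which is a neural network potential. The potential was built to copy ωB97M-V with def2-TZVPD. A small network taught on like steps at the potential's target DFT level adjusted the electronic energies and left the geometries unchanged. The measure is gas-phase electronic energy, from the starting minimum; in that minimum the molecules lie together as a single complex.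

The calculation shows a 19.2 kcal/mol barrier. The blind forecast of 12.5 kcal/mol for the barrier lay 6.7 kcal/mol too low. Across the whole step stands a -0.6 kcal/mol reaction energy, from one end of the path to the other, with the products still together as one complex. Only one starting arrangement and conformer of the partners was followed. The electronic energies include no zero-point energy, while a hydrogen moves in this step. A hydrogen bond that is not drawn joins a hydroxyl hydrogen that stays on its atom to O7 at all three points. A hydrogen bond that is not drawn joins a hydroxyl hydrogen of the substrate that stays on its atom to O4 at the start and at the saddle point. At the end of this path the pyridine has left the carbon; a shallow tetrahedral adduct on the way is not ruled out at the reference level.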